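Put yourself beside the forecaster, who has only the drawn structures to go on. The forecaster pictured an acyl-type group hopping from one end of a three-atom chain to the other. Here is the reactant, `C=[C:9]([C:1](N)=O)[C:6](C)=[O:8]`, and here is the product, `C=[C:9]=[C:6](C)[O:8][C:1](N)=O`. Read the labels with me. C1 is the carbon of the carbamoyl group, and it is bonded to C9, the substituted alkene carbon. C9 also holds C6, the ketone carbon with its methyl group, and O8 is the ketone oxygen. In the product C1 is attached to O8, and the three carbons that end at C6 are cumulated. The bond C1-C9 breaks. The bond C1-O8 forms. The bond C6-O8 drops to a single bond, and C6-C9 rises to a double bond. The reacting atoms C1, C9, C6 and O8 close a ring of four atoms at the transition state.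

How did the reasoning go from there? The forecaster thought that a shift across so small a ring would be geometrically and electronically awkward. It reasoned that the migrating group could ease this with its own carbonyl pi orbital and with a lone pair on the accepting oxygen. The forecaster argued that the nitrogen feeds electron density into the carbamoyl carbonyl, so that C1 should be a weaker target for O8. It thought that the same donation would make positive character on the bridging C1 easier to carry. The methyl group on C6 was expected to help little. The forecaster judged the cumulated product to be no better off than the conjugated reactant, so that nothing should pull the step forward. From that it inferred that the saddle point should lie about midway between the two minima, with both partial bonds long. It expected the barrier to be a demanding one. It expected C1-C9 to be clearly stretched and C1-O8 to be still longer than in a finished ester linkage.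

Now to the calculation, starting with geometry. What kind of path is it? The path runs in one stage, and the saddle point has a single imaginary frequency of 685i cm-1. Take the departing bond. It starts with C1-C9 at 1.53 Å at the reactant end of the path, and the optimised saddle point has C1-C9 at 2.10 Å at the transition state. The forecast of 2.05 Å for C1-C9 came out 0.05 Å too short, which counts as a hit. Turn to the arriving bond. The same structure shows C1-O8 at 1.72 Å, and the bond ends with C1-O8 at 1.38 Å at the product end of the path. On this second distance, the blind forecast of 1.90 Å for C1-O8 at the transition state came out 0.18 Å too long.

How far along is the electronic reorganisation? A convention is needed here: bond orders are Wiberg bond orders in the IAO basis and charges are IAO charges, at B3LYP-D3(BJ)/def2-SVP. C1-O8 stands at 51% of its change in bond order at the transition state, and C1-C9 stands at 63% of its change in bond order. The two forming and breaking bonds have made 57% of their change in bond order on average. As for where the saddle point lies, the blind forecast that the transition state would be central holds: the saddle point is central.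

You can also follow the charge on the migrating carbon. The calculation has C1 with a charge of 0.42 e at the reactant end of the path and C1 with a charge of 0.53 e at the transition state.

What does all this cost? One more convention, for the energies: energies are given in electronic energy at M06-2X/def2-TZVP//B3LYP-D3(BJ)/def2-SVP in the gas phase, unless something else is named, and a barrier is counted from the minimum at the reactant end of the path. The product side comes with a reaction energy of 27.9 kcal/mol in electronic energy between the minima at the two ends of the path at M06-2X/def2-TZVP//B3LYP-D3(BJ)/def2-SVP in the gas phase. The climb to the four-atom ring comes out as a barrier of 77.2 kcal/mol in electronic energy above the minimum at the reactant end of the path at M06-2X/def2-TZVP//B3LYP-D3(BJ)/def2-SVP in the gas phase. The blind forecast of 45.0 kcal/mol for the barrier in electronic energy above the minimum at the reactant end of the path at M06-2X/def2-TZVP//B3LYP-D3(BJ)/def2-SVP in the gas phase came out 32.2 kcal/mol too low.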